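`C[C:5](C#N)=[N+:4]=[N-:8].C1CC[C:2](=[S:3])C1`

The ring of atoms in which the bonds change has five members, C5, N4, N8, C2 and S3, and their labels stand in the reaction `C[C:5](C#N)=[N+:4]=[N-:8].C1CC[C:2](=[S:3])C1>>C[C@@:5]1(C#N)[N:4]=[N:8][C:2]2(CCCC2)[S:3]1`.

On the left, the diazo compound `C[C:5](C#N)=[N+:4]=[N-:8]` carries a methyl group and a cyano group on C5, and a chain of atoms runs from C5 through N4 to N8. The thiocarbonyl partner `[S:3]=[C:2]1CCCC1` has C2 as a member of its carbocycle, with S3 double-bonded to it. On the right stands a single molecule, `C[C@@:5]1(C#N)[N:4]=[N:8][C:2]2(CCCC2)[S:3]1`, in which the two parts are joined at two places. Two bonds form: C5-S3 closes one side of the ring, and N8-C2 closes the other. C5-N4 drops to a single bond, and S3-C2 drops to a single bond. The step drawn here, read from left to right, is a 1,3-dipolar cycloaddition of a diazo compound to a thiocarbonyl group.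

One saddle point connects these two sides, and several correct numbers can be quoted for it. How high is the barrier of this step?

Energies are given in electronic energy at ωB97M-V/def2-TZVP//B3LYP-D3(BJ)/def2-SVP in the gas phase, unless something else is named, and a barrier is counted from the separated molecules. For this saddle point the calculation finds a barrier in electronic energy above the separated molecules at ωB97M-V/def2-TZVP//B3LYP-D3(BJ)/def2-SVP in the gas phase that comes to 9.0 kcal/mol.

From where else can the count begin? A second count yields a barrier in electronic energy above the complex of the two partners at ωB97M-V/def2-TZVP//B3LYP-D3(BJ)/def2-SVP in the gas phase that comes to 15.9 kcal/mol.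

How far apart do the two starting points lie at the level that produced the geometries? Counted from the complex of the two partners the barrier in electronic energy at B3LYP-D3(BJ)/def2-SVP in the gas phase is 9.3 kcal/mol higher than counted from the separated molecules. The depth of the complex is no sharp number here: in a double-zeta basis close partners borrow each other's basis functions, and that lowers both the complex and the transition state by a few kcal/mol against the separated molecules.

The next question concerns the method. What does each method give on one and the same set of geometries? The barrier in electronic energy above the separated molecules in the gas phase, always with the saddle point and the minima on both sides as optimised at B3LYP-D3(BJ)/def2-SVP, comes to 5.3 kcal/mol at B3LYP-D3(BJ)/def2-SVP, 8.1 kcal/mol at M06-2X/6-311+G(d,p), 4.6 kcal/mol at PBE0-D3(BJ)/def2-SVP, 12.8 kcal/mol at ωB97X-D/def2-TZVP and 9.0 kcal/mol at ωB97M-V/def2-TZVP.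

How does each of three of these methods compare with the one that produced the geometries? The comparisons can be taken one at a time. Set against B3LYP-D3(BJ)/def2-SVP, M06-2X/6-311+G(d,p)//B3LYP-D3(BJ)/def2-SVP raises the barrier, counted from the separated molecules, by 2.8 kcal/mol, both in electronic energy in the gas phase. In the second comparison, set against B3LYP-D3(BJ)/def2-SVP, PBE0-D3(BJ)/def2-SVP//B3LYP-D3(BJ)/def2-SVP moves the barrier, counted from the separated molecules, by 0.7 kcal/mol, which counts as about the same, both in electronic energy in the gas phase. In the third, set against B3LYP-D3(BJ)/def2-SVP, ωB97X-D/def2-TZVP//B3LYP-D3(BJ)/def2-SVP raises the barrier, counted from the separated molecules, by 7.5 kcal/mol, both in electronic energy in the gas phase.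

Where does the step lead? The end of the path is the closed ring, with N4 and N8 as neighbours inside it and S3 joined to both C2 and C5. The geometry method finds a reaction energy of -15.6 kcal/mol in electronic energy between the minima at the two ends of the path at B3LYP-D3(BJ)/def2-SVP in the gas phase. The step ends with a reaction energy of -24.6 kcal/mol in electronic energy between the minima at the two ends of the path at ωB97M-V/def2-TZVP//B3LYP-D3(BJ)/def2-SVP in the gas phase.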